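`C[C:7]1(C)[CH:1]=[CH:2][C:5](c2c(F)c(F)c(F)c(F)c2F)=[CH:9][S:3]1`

Two methyl groups sit on C7, the saturated ring carbon, and C7 is bonded to S3 on one side and to C1 on the other. S3 carries nothing beyond its two ring bonds, and its second ring neighbour is C9, which bears one hydrogen. C9 is double-bonded to C5, and C5 carries a pentafluorophenyl group, a phenyl ring with fluorine at all five free positions. C5 is also bonded to C2, and C2 is double-bonded to C1; C1 and C2 each bear one hydrogen. The six ring atoms are S3, C7, C1, C2, C5 and C9. The reaction as drawn is `C[C:7]1(C)[CH:1]=[CH:2][C:5](c2c(F)c(F)c(F)c(F)c2F)=[CH:9][S:3]1>>C[C:7](C)=[CH:1]/[CH:2]=[C:5](/c1c(F)c(F)c(F)c(F)c1F)[CH:9]=[S:3]`. The step drawn here, read from left to right, is a six-electron ring opening of a 2H-thiopyran, in which the bond from sulfur to the saturated ring carbon breaks, to an open-chain thiocarbonyl compound with a cis middle double bond. S3-C7 breaks, and the ring is gone. S3 is now the end atom of the chain, bonded to C9 alone, and S3-C9 rises to a double bond. At the other end, C7-C1 rises to a double bond, and C7 bears its two methyl groups as the terminus of a carbon-carbon double bond. C2-C5 rises to a double bond in the middle of the chain, with the pentafluorophenyl group on C5. C1-C2 drops to a single bond, and C5-C9 drops to a single bond. The geometries come from B3LYP-D3(BJ)/def2-SVP; the barriers, electronic energies in the gas phase, count from the reactant at its lowest located minimum. The barrier of this step: 24.0 kcal/mol at B3LYP/def2-SVP; 24.1 kcal/mol at B3LYP-D3(BJ)/def2-SVP; the move, +0.1 kcal/mol. In its class 290 steps are computed alike, median move +0.1 kcal/mol; the middle eight tenths reach from -0.1 kcal/mol to +0.5 kcal/mol: this step lies inside that span. The class's median move is small, +0.1 kcal/mol, so it is the allowance that counts; the barrier at B3LYP-D3(BJ)/def2-SVP of a next step computed alike is estimated by its barrier at B3LYP/def2-SVP with the class's median added, give or take 0.4 kcal/mol: in eight of ten cases or more a counted step stayed within the allowance. With nothing added this step's barriers at B3LYP/def2-SVP and at B3LYP-D3(BJ)/def2-SVP lie 0.1 kcal/mol apart; once the median is added the distance is 0.0 kcal/mol (the sum: 24.1 kcal/mol): within the allowance. This step is itself among the 290 steps counted. This step's barrier is better taken from ωB97M-V/def2-TZVP, which on the same geometries gives 31.7 kcal/mol.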